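`COC(=O)[C:4]1=[C:3](COC(C)=O)[N:10](C)[C:7](=[O:6])[C:5]1=[O:8]>>COC(=O)[C:4](/[C:3](COC(C)=O)=[N:10]/C)=[C:5]=[O:8].[C-:7]#[O+:6]`

`COC(=O)[C:4]1=[C:3](C(F)(F)F)[N:10](C)[C:7](=[O:6])[C:5]1=O>>COC(=O)[C:4](/[C:3](C(F)(F)F)=[N:10]/C)=[C:5]=O.[C-:7]#[O+:6]`

The two reactions drawn here belong to one class: read from left to right, each is a loss of carbon monoxide from a pyrrole-2,3-dione to an imidoylketene.

One change separates the two structures: the group on C3 is acetoxymethyl in the acetoxymethyl member and trifluoromethyl in the trifluoromethyl member. The rest of the drawing is shared. Each reactant is a five-membered ring made of C3, C4, C5, C7 and N10. C3 and C4 are joined by a ring double bond. C4 carries the methyl ester group, N10 carries a methyl group, and C5 and C7 are both carbonyl carbons, with O6 on C7. In the acetoxymethyl member, C3 is bonded to a methylene carbon, which bears the acetate oxygen. In the trifluoromethyl member, C3 is bonded to a carbon bearing three fluorines.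

Both reactions break the same two bonds, N10-C7 and C7-C5, and the drawing has no bond forming between atoms that were apart. The ring opens into a chain, and C7 leaves with O6 as carbon monoxide, with C7-O6 rising to a triple bond. N10-C3 rises to a double bond, giving an imine nitrogen that keeps its methyl group. C4-C3 drops to a single bond. C5-C4 rises to a double bond, and C5 becomes the central carbon of a ketene, still bearing its oxygen. The changed group stands on C3, which is bonded directly to N10, one end of a breaking bond. C3 itself is an end of neither breaking bond. Each member gives carbon monoxide and an open-chain imidoylketene, with the ester group on C4 and the changed group on C3.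

The zero of both barriers is the reactant at its lowest located minimum; no lower barrier is named where the two lie within 1.0 kcal/mol; the barriers are given in electronic energy, in the gas phase; the energies at both levels rest on the geometries optimised at B3LYP-D3(BJ)/def2-SVP. The barriers at B3LYP-D3(BJ)/def2-SVP are 45.2 kcal/mol for the acetoxymethyl member and 43.3 kcal/mol for the trifluoromethyl member, a gap of 1.9 kcal/mol with the trifluoromethyl member as the lower. For the acetoxymethyl member the barrier at ωB97M-V/def2-TZVP is 41.4 kcal/mol, for the trifluoromethyl member it is 41.1 kcal/mol: the two lie 0.3 kcal/mol apart, too close to call. The barriers move by -3.8 kcal/mol for the acetoxymethyl member and by -2.2 kcal/mol for the trifluoromethyl member between B3LYP-D3(BJ)/def2-SVP and ωB97M-V/def2-TZVP: the gap (the trifluoromethyl member's barrier less the acetoxymethyl member's) goes from -1.9 kcal/mol to -0.3 kcal/mol and so moves by 1.6 kcal/mol. Across 202 counted pairs of 139 reactions in this class, the median size of a barrier's move is 2.7 kcal/mol, that of a gap's move 0.5 kcal/mol; 1.0 kcal/mol or less is the move of eight gaps in ten; of the 139 pairs whose gap is called at B3LYP-D3(BJ)/def2-SVP, the order at ωB97M-V/def2-TZVP is the same in 118, the reverse in none and too close to call in 21; the count takes in this pair too. Where a further pair of the class comes in, carry the gap over from B3LYP-D3(BJ)/def2-SVP to ωB97M-V/def2-TZVP unchanged and allow 1.0 kcal/mol, which covers eight cases of ten; against a gap's 0.5 kcal/mol, a barrier's own median move is 2.7 kcal/mol: twice as much or more; how true either level is lies outside these numbers. Worked on this pair: a move of 1.6 kcal/mol, beyond the allowance of 1.0 kcal/mol; the pair's order, called at B3LYP-D3(BJ)/def2-SVP, comes too close to call at ωB97M-V/def2-TZVP.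

How often such an estimate holds was counted on some computed cases of the class; for further cases it may hold less often.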